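Read off the structures as drawn, the step is `N#CC[N:7]=[N+:2]=[N-:3].OC[C:6]#[CH:1]>>N#CC[n:7]1[n:2][n:3][c:6](CO)[cH:1]1`. The azide `N#CC[N:7]=[N+:2]=[N-:3]` carries a methylene group at N7, and that methylene bears a cyano group. Its chain of three nitrogens is drawn with double bonds N7-N2 and N2-N3, a formal positive charge on N2 and a formal negative charge on N3. The alkyne `OC[C:6]#[CH:1]` has a terminal carbon, C1, carrying one hydrogen, and an inner carbon, C6, carrying a hydroxymethyl group. The cyano group on one side and the hydroxyl group on the other are each separated from the reacting atoms by a methylene carbon.

The step drawn here, read from left to right, is a 1,3-dipolar cycloaddition of an azide to an alkyne.

Two bonds form, both between the two molecules. N7-C1 joins the substituted end of the azide to the terminal carbon of the alkyne, and N3-C6 joins the unsubstituted end of the azide to the carbon that bears the hydroxymethyl group. No atom leaves either molecule: every atom of both reactants is found in the product `N#CC[n:7]1[n:2][n:3][c:6](CO)[cH:1]1`. That product has a five-membered ring of three nitrogens and two carbons, in the sequence N7, N2, N3, C6, C1. On this ring N7 keeps the cyanomethyl group, C6 keeps the hydroxymethyl group and C1 keeps its hydrogen, while N2 and N3 carry no substituent. C1 stands between N7 and C6, so both substituted ring atoms are bonded to C1. The bonds N7-N2 and N2-N3, double in the azide, and C1-C6, triple in the alkyne, each stand in the product as a bond of the ring, and the product is drawn with no formal charges. The cyano and hydroxymethyl groups appear unaltered, and none of their bonds is among those that change. At the saddle point the reacting atoms N7, N2, N3, C6 and C1 form a ring of five atoms, closed by the two forming bonds N7-C1 and N3-C6. How far have these two bonds come at that point, on the path followed from it down to both ends, and where does that place this step among its like?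

Energies are electronic, at B3LYP-D3(BJ)/def2-SVP in the gas phase, counted from the complex of the two partners; how far a bond has come means the share made of its change in Wiberg bond order between the path's two ends. 18.2 kcal/mol is the barrier, -69.1 kcal/mol the reaction energy. The saddle point has N7-C1 at 2.22 Å (bond order 0.26) and N3-C6 at 2.17 Å (bond order 0.29). There the two forming bonds have come 22% of their way on the mean; in its class, 145 steps computed alike, the median is 22% and eight of ten lie between 21% and 24%: this step lies at that median. Of these steps the half with a reaction energy of -66.6 kcal/mol or under has its saddle points at a median of 21%, the other half at 22%: within a point of each other: in this class the two halves do not part; this step is of the more downhill half. Three classes, computed alike and ordered by their median reaction energies, each with that median and, behind it, the median of how far the bonds have come at its saddle points: this step's class, 145 steps: -66.6 kcal/mol, 22%; a 6 pi electrocyclic ring closure, 174 steps: -22.7 kcal/mol, 40%; a Nazarov cyclisation, 34 steps: -2.8 kcal/mol, 45%. A next step of this step's class has 2 points to allow for around the class's median: eight of ten or more of its steps keep within that.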